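Two bonds have to be made in `C[C:6](C#N)=[N+:4]=[N-:3].C1CC[C:8](=[S:9])CC1>>C[C@@:6]1(C#N)[N:4]=[N:3][C:8]2(CCCCC2)[S:9]1`: C6-S9 and N3-C8. None has to break. C6-N4 drops to a single bond, and S9-C8 drops to a single bond. As drawn, from left to right, this step is a 1,3-dipolar cycloaddition of a diazo compound to a thiocarbonyl group.

The diazo compound holds its reacting atoms in a chain of three: C6, N4 and N3. C6 bears a methyl group and a cyano group and carries no hydrogen. A double bond joins it to N4, which has the formal positive charge, and a second double bond joins N4 to the terminal N3, which has the formal negative charge. The other reactant is cyclohexanethione. Its C8 is one member of a six-membered carbon ring, with a methylene group on either side, and a double bond joins it to the terminal sulfur S9, which bears nothing else.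

The two ends of the chain meet the two ends of the thiocarbonyl group: C6 meets S9, and N3 meets C8. At the saddle point C6, N4, N3, C8 and S9 form a ring of five atoms.

The product is a single molecule, and no atom is lost. What is new in it is a five-membered ring closed by C6-S9 and N3-C8. Between N4 and N3 a double bond is drawn on both sides of the arrow. C6 now bears the methyl group, the cyano group, N4 and S9, and is drawn with one configuration. C8 now bears S9, N3 and its two ring methylene groups, and is the spiro atom shared by the two rings.

Barriers from the separated molecules, in electronic energy, in the gas phase, on geometries optimised at B3LYP-D3(BJ)/def2-SVP. +3.8 kcal/mol: by so much this step's barrier moves from B3LYP-D3(BJ)/def2-SVP, 3.7 kcal/mol, to ωB97M-V/def2-TZVP, 7.5 kcal/mol. The 34 steps of its class computed alike show +4.2 kcal/mol in the median for that change, eight of ten between +3.2 kcal/mol and +4.8 kcal/mol: this step lies inside that span. The barrier at B3LYP-D3(BJ)/def2-SVP with the class's median added came within 1.0 kcal/mol of the barrier at ωB97M-V/def2-TZVP in eight of ten or more of these steps: allow for as much on a next step of the class. For this step the sum is 7.9 kcal/mol and the barrier at ωB97M-V/def2-TZVP 7.5 kcal/mol: 0.4 kcal/mol apart, within the allowance; without the median added the miss is 3.8 kcal/mol; this step is one of the 34 steps counted.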